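`Clc1ccccc1[N:6]=[N+:9]=[N-:1].C/[CH:8]=[CH:2]\C=O`

I begin with what does not change. Both reactions use the same partner, `C/[CH:8]=[CH:2]\C=O`, with its C8-C2 double bond and a carbonyl group on C2. Both use an azide unit, the three nitrogens N6, N9 and N1 in a row, with an aryl group on N6. Here is the 2-chlorophenyl member as drawn: `Clc1ccccc1[N:6]=[N+:9]=[N-:1].C/[CH:8]=[CH:2]\C=O>>C[C@@H:8]1[N:6](c2ccccc2Cl)[N:9]=[N:1][C@@H:2]1C=O`. I read two new bonds off it. N6-C8 forms. N1-C2 forms. C8, C2, N1, N9 and N6 end up in one ring of five atoms.

Now the one change. In the 2-chlorophenyl member the chlorine stands on the ring carbon next to the carbon bonded to N6. In the 4-chlorophenyl member, `[N-:1]=[N+:9]=[N:6]c1ccc(Cl)cc1`, the chlorine stands opposite that carbon. N6 gains a bond. The varied group therefore sits on a reacting atom.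

That leaves me with open questions. How high is each barrier? What do the two new bonds look like at each transition state? Where does each step end?

I need energies now. What follows is electronic energy at ωB97M-V/def2-TZVP on geometries from B3LYP-D3(BJ)/def2-SVP in the gas phase, with each barrier counted from the separated molecules, wherever nothing else is named. I start with the barrier. Going from the 4-chlorophenyl member to the 2-chlorophenyl member lowers the barrier in electronic energy above the separated molecules at ωB97M-V/def2-TZVP//B3LYP-D3(BJ)/def2-SVP in the gas phase by 2.7 kcal/mol, from 16.5 kcal/mol to 13.8 kcal/mol.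

Next I go to the transition states. By bond order is meant the Wiberg bond order in the IAO basis, by charge the IAO charge, at B3LYP-D3(BJ)/def2-SVP.

N6 carries the changed group. My next bond is N6-C8, and then N1-C2. How long are they in the 4-chlorophenyl member? N6-C8 at the transition state of the 4-chlorophenyl member, 2.07 Å, is shorter than N1-C2, 2.18 Å. And in the 2-chlorophenyl member? N1-C2 at the transition state of the 2-chlorophenyl member, 2.18 Å, is longer than N6-C8, 2.05 Å.

How far has each bond come? At the transition state of the 4-chlorophenyl member, N6-C8 and N1-C2 are about equally far along. Where on the path does the saddle point sit? The transition state is early in both members.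

I set distances and charges side by side. The two members are about the same in the N6-C8 distance, the N1-C2 distance, the charge on N6, the charge on N1, the charge on C8 and the charge on C2, all at the transition state.

Now the end of the step. The products are `C[C@H]1[C@@H](C=O)N=NN1c1ccccc1Cl` and `C[C@@H]1[C@H](C=O)N=NN1c1ccc(Cl)cc1`. In the calculation, the reaction energy in electronic energy between the separate, relaxed molecules of the two sides at ωB97M-V/def2-TZVP//B3LYP-D3(BJ)/def2-SVP in the gas phase for the 4-chlorophenyl member, -27.9 kcal/mol, is higher than that for the 2-chlorophenyl member, -30.5 kcal/mol.

One barrier comparison remains. As computed, the barrier in electronic energy above the separated molecules at B3LYP-D3(BJ)/def2-SVP in the gas phase for the 4-chlorophenyl member, 11.1 kcal/mol, is higher than that for the 2-chlorophenyl member, 9.4 kcal/mol.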